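`Br[c:3]1[cH:2][cH:9]o[cH:1]1.O=[N+]([O-])/[CH:7]=[CH:4]/C(F)(F)F>>O=[N+]([O-])[C@H:7]1[C@@H:1]2O[C@@H:9]([CH:2]=[C:3]2Br)[C@@H:4]1C(F)(F)F`

`Br[c:3]1[cH:2][cH:9]o[cH:1]1.CC/[CH:4]=[CH:7]/[N+](=O)[O-]>>CC[C@@H:4]1[C@@H:9]2O[C@@H:1]([C:3](Br)=[CH:2]2)[C@H:7]1[N+](=O)[O-]`

As drawn, from left to right, either reaction is a Diels-Alder reaction.

The single change between the two structures is the group on C4: a trifluoromethyl group in the trifluoromethyl member, an ethyl group in the ethyl member. Everything else in the starting materials is shared. One partner, the diene, is a furan: a five-membered ring of four carbons and one oxygen, with a bromine on C3. C1 and C9 are the two ring carbons bonded to the oxygen, and C2 is the ring carbon that joins C9 to C3. The other partner, the dienophile, is an alkene with its double bond between C4 and C7 and a nitro group on C7.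

In both reactions two new bonds form, C9-C4 and C1-C7, and no bond breaks. C4-C7 drops to a single bond. C9-C2 and C3-C1 each drop to a single bond as well, and C2-C3 rises to a double bond. The group that varies therefore sits directly on a reacting atom, C4, which is one end of the new bond to C9.

Each product is a bicycle: a six-membered ring of C1, C7, C4, C9, C2 and C3, with the oxygen as a bridge between C1 and C9. The two products differ in the group on C4.

Electronic energy and the gas phase hold for every barrier here; which barrier is the lower is said only for gaps over 1.0 kcal/mol; each structure is the one optimised at B3LYP-D3(BJ)/def2-SVP, whatever the level of its energy; both members' barriers are counted from the separated molecules.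

The trifluoromethyl member comes to a barrier of 7.8 kcal/mol at B3LYP-D3(BJ)/def2-SVP, the ethyl member to one of 14.3 kcal/mol, a gap of 6.5 kcal/mol with the trifluoromethyl member as the lower.

At B3LYP-D3(BJ)/def2-TZVP, the trifluoromethyl member has a barrier of 13.1 kcal/mol and the ethyl member one of 18.6 kcal/mol: the two lie 5.5 kcal/mol apart, and the trifluoromethyl member has the lower barrier.

From B3LYP-D3(BJ)/def2-SVP to B3LYP-D3(BJ)/def2-TZVP the trifluoromethyl member's barrier moves by +5.3 kcal/mol and the ethyl member's by +4.3 kcal/mol; the gap between the two, counted as the ethyl member's barrier less the trifluoromethyl member's, changes from +6.5 kcal/mol to +5.5 kcal/mol, by 1.0 kcal/mol.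

With 3,505 pairs of 3,749 reactions of this class counted, the sizes of the moves have these medians: 4.1 kcal/mol for a barrier, 0.3 kcal/mol for a gap; for eight of ten gaps the move is 0.7 kcal/mol or less; where the gap is called at B3LYP-D3(BJ)/def2-SVP, in 2,051 pairs, the order holds at B3LYP-D3(BJ)/def2-TZVP in 1,809, turns in 2 and is too close to call in 240; the count holds this pair too.

Turning to a further pair of the class, take the gap at B3LYP-D3(BJ)/def2-SVP as the estimate of the gap at B3LYP-D3(BJ)/def2-TZVP, usually to within 0.7 kcal/mol; the barriers themselves move at least twice as far: 4.1 kcal/mol in the median against 0.3 kcal/mol; none of these numbers says how accurate either level is.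

For this pair the gap's move is 1.0 kcal/mol: beyond the 0.7 kcal/mol of eight in ten; and the order stands: the lower barrier is the trifluoromethyl member's at B3LYP-D3(BJ)/def2-SVP and at B3LYP-D3(BJ)/def2-TZVP.

How often such an estimate holds was counted on some computed cases of the class; for further cases it may hold less often.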